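`Fc1ccc([C:6]#[N+:8][CH2-:9])cc1.c1coc([C:2]#[N:4])n1`

On one side of this reaction a para-fluorophenyl ring sits on C6, and C6 is joined by a triple bond to N8, which carries a formal positive charge. N8 in turn bears C9, a methylene carbon with a formal negative charge. On the other side an oxazole ring sits on C2, attached through its carbon between oxygen and nitrogen, and C2 is the carbon of a cyano group whose nitrogen is N4. As drawn, the reaction is `Fc1ccc([C:6]#[N+:8][CH2-:9])cc1.c1coc([C:2]#[N:4])n1>>Fc1ccc([C:6]2=[N:8][CH2:9][N:4]=[C:2]2c2ncco2)cc1`.

As drawn, from left to right, this step is a 1,3-dipolar cycloaddition of a nitrile ylide to a nitrile.

Two bonds form, C6-C2 and C9-N4, and each joins an end of the ylide to an end of the cyano group. The product as drawn holds a five-membered ring with two carbon-nitrogen double bonds. C6 keeps the para-fluorophenyl ring and C2 keeps the oxazole ring, and the new bond C6-C2 links these two carbons. C2-N4 is drawn triple in the nitrile and double in the product, and C6-N8 likewise goes from triple to double. C9 stands in the drawn product as a ring methylene between N8 and N4, and the formal charges on N8 and C9 are gone from the drawing. Neither of the two outer rings has a bond among those that form.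

For the energy along the way this discussion turns to the calculation. Throughout, unless something else is named, an energy here is an electronic energy at B3LYP-D3(BJ)/def2-SVP in the gas phase, and a barrier is counted from the complex of the two partners. For the bonds, the charges are IAO charges and the bond orders are of Wiberg's kind, in the IAO basis.

The pair of bonds to watch along the path is C6-C2 and C9-N4. At 24% of the stretch of the path in which the bonds change the electronic energy at B3LYP-D3(BJ)/def2-SVP in the gas phase is 7.8 kcal/mol above the complex of the two partners, with C6-C2 at 2.41 Å (bond order 0.14), C9-N4 at 2.60 Å (0.11).

Where does the transition state lie? The transition state lies at 39% of the stretch of the path in which the bonds change.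

How high does it stand? The calculation gives a 9.3 kcal/mol barrier in electronic energy above the complex of the two partners at B3LYP-D3(BJ)/def2-SVP in the gas phase. Beside it stands a 9.7 kcal/mol barrier in electronic energy above the complex of the two partners at ωB97M-V/def2-TZVP//B3LYP-D3(BJ)/def2-SVP in the gas phase.

How far has the bond change come at the transition state, counted by bond order? The two forming bonds have made 23% of their change in bond order at the transition state, on average: by that measure (under 40% early, over 60% late) it is early; where it lies on the way, in per cent of the stretch, is another measure. In the calculation, along the path the bonds change in one stage.

Then the same two bonds, C6-C2 and C9-N4, are the ones to read again. At 100% of the stretch of the path in which the bonds change the electronic energy at B3LYP-D3(BJ)/def2-SVP in the gas phase is 45.7 kcal/mol below the complex of the two partners, with C6-C2 at 1.59 Å (bond order 0.97), C9-N4 at 1.52 Å (0.98). At 100% of that stretch the path is not yet at its end: the energy there lies 9.4 kcal/mol above the minimum at the product end of the path. For the step as a whole the calculation finds a reaction energy in electronic energy between the minima at the two ends of the path at B3LYP-D3(BJ)/def2-SVP in the gas phase that comes to -55.1 kcal/mol.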